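Bonds to be made and broken are named here by the atom labels of the drawn reaction: `COc1ccc(/[CH:6]=[CH:9]/[CH2:8][Si:3](F)(F)F)cc1>>COc1ccc([C@@H:6]([CH:9]=[CH2:8])[Si:3](F)(F)F)cc1`. The step drawn here, read from left to right, is a 1,3-silyl shift of an allylsilane. The bond to be made is Si3-C6, and the bond to be broken is Si3-C8. The reactant carries a chain of three carbon atoms, C6, C9 and C8, with the silicon atom at the C8 end. Si3 bears three fluorine atoms, and C8 is its fourth substituent. C8 is a methylene carbon, singly bonded to C9. C9 bears one hydrogen atom and is joined to C6 by a double bond. That double bond is drawn trans: the aryl ring on C6 and the methylene carbon C8 lie on opposite sides of it. C6 bears one hydrogen atom and a para-methoxyphenyl ring. Four bonds are involved in this one step: one forms, one breaks, and two change their order. C8-C9 rises to a double bond, and C9-C6 drops to a single bond. The three silicon-fluorine bonds, the carbon-hydrogen bonds and the para-methoxyphenyl ring stay as drawn on both sides of the arrow, and reactant and product are isomers. What is new in the product is a terminal vinyl group, made up of C9 and C8, and a new stereocentre at C6. C6 now bears four different substituents: a hydrogen atom, the para-methoxyphenyl ring, the trifluorosilyl group through Si3, and the vinyl group through C9. Both barriers count from the reactant at its lowest located minimum, at B3LYP-D3(BJ)/def2-SVP in the gas phase, with geometries and harmonic frequencies of that level; in this class one molecule passes through the saddle point. The energy that vibrations keep at absolute zero, the zero-point energy, differs between starting point and saddle point: that difference is added. In electronic energy 47.7 kcal/mol, with zero-point energy 46.8 kcal/mol: this reaction's correction comes to -0.9 kcal/mol. Over 145 counted reactions of the class: a median of -1.1 kcal/mol, -1.3 kcal/mol to -0.9 kcal/mol for four in five. For a further reaction of the class: its electronic barrier less 1.1 kcal/mol, margin 0.2 kcal/mol: enough in at least four of five counted reactions. 47.7 kcal/mol less 1.1 kcal/mol leaves 46.6 kcal/mol; computed: 46.8 kcal/mol; the gap, 0.2 kcal/mol, lies inside the margin.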